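`O=[C:2]([N:6]=[N+:7]=[N-:9])[c:1]1cccc(-c2cccnc2)c1`

Look at the acyl azide on the left and start at the carbonyl carbon, C2. You see three neighbours: an oxygen, the ring carbon C1, and N6, the inner nitrogen of the azide chain. That chain runs on through N7, with its formal plus charge, to N9, with its formal minus charge. The benzene ring that holds C1 also carries a pyridine ring, with one ring carbon lying between that attachment point and C1. Here is the reaction as drawn: `O=[C:2]([N:6]=[N+:7]=[N-:9])[c:1]1cccc(-c2cccnc2)c1>>[N:9]#[N:7].O=[C:2]=[N:6][c:1]1cccc(-c2cccnc2)c1`

The step drawn here, read from left to right, is a Curtius rearrangement.

What must change? Compare the two sides atom by atom. C1-C2 breaks and C1-N6 forms, so the ring moves from carbon to nitrogen. N6-N7 breaks as well, N7-N9 rises to a triple bond, and N7 and N9 leave as a molecule of nitrogen. C2-N6 rises to a double bond, and C2 keeps its oxygen, which gives the isocyanate on the right.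

Where do the structures come from? The saddle point and the minima on both sides were optimised at B3LYP-D3(BJ)/def2-SVP in gas phase. Every other level you meet today is a single point on those structures. Two questions are open. How high is the barrier for this one saddle point? And how far does that number differ from level to level?

The level is B3LYP-D3(BJ)/def2-SVP in the gas phase and the energies are given in electronic energy, unless something else is named; a barrier is counted from the reactant at its lowest located minimum. The optimisation level itself gives a 41.0 kcal/mol barrier in electronic energy above the reactant at its lowest located minimum at B3LYP-D3(BJ)/def2-SVP in the gas phase. Now take the four single points in turn. The list opens with a 34.1 kcal/mol barrier in electronic energy above the reactant at its lowest located minimum at B3LYP-D3(BJ)/def2-TZVP//B3LYP-D3(BJ)/def2-SVP in the gas phase. Next comes a 37.8 kcal/mol barrier in electronic energy above the reactant at its lowest located minimum at M06-2X/6-31G(d)//B3LYP-D3(BJ)/def2-SVP in the gas phase. The third entry is a 35.6 kcal/mol barrier in electronic energy above the reactant at its lowest located minimum at ωB97X-D/6-311+G(d,p)//B3LYP-D3(BJ)/def2-SVP in the gas phase. The list closes with a 31.8 kcal/mol barrier in electronic energy above the reactant at its lowest located minimum at ωB97M-V/def2-TZVP//B3LYP-D3(BJ)/def2-SVP in the gas phase.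

And the two ends of the step? Here you compare the acyl azide with the isocyanate and the nitrogen molecule, each relaxed on its own. The optimisation level gives a reaction energy of -43.9 kcal/mol in electronic energy between the separate, relaxed molecules of the two sides at B3LYP-D3(BJ)/def2-SVP in the gas phase. Alongside it stands a reaction energy of -48.6 kcal/mol in electronic energy between the separate, relaxed molecules of the two sides at B3LYP-D3(BJ)/def2-TZVP//B3LYP-D3(BJ)/def2-SVP in the gas phase. Then you have a reaction energy of -49.3 kcal/mol in electronic energy between the separate, relaxed molecules of the two sides at M06-2X/6-31G(d)//B3LYP-D3(BJ)/def2-SVP in the gas phase. The next entry is a reaction energy of -50.8 kcal/mol in electronic energy between the separate, relaxed molecules of the two sides at ωB97X-D/6-311+G(d,p)//B3LYP-D3(BJ)/def2-SVP in the gas phase. The last is a reaction energy of -52.9 kcal/mol in electronic energy between the separate, relaxed molecules of the two sides at ωB97M-V/def2-TZVP//B3LYP-D3(BJ)/def2-SVP in the gas phase.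

Now return to the barriers and set each one against the optimisation level, keeping the same order. What separates each pair? Taking the first pair, in electronic energy in the gas phase, the change from B3LYP-D3(BJ)/def2-SVP to B3LYP-D3(BJ)/def2-TZVP//B3LYP-D3(BJ)/def2-SVP lowers the barrier, counted from the reactant at its lowest located minimum, by 6.9 kcal/mol. For the second pair, in electronic energy in the gas phase, the change from B3LYP-D3(BJ)/def2-SVP to M06-2X/6-31G(d)//B3LYP-D3(BJ)/def2-SVP lowers the barrier, counted from the reactant at its lowest located minimum, by 3.2 kcal/mol. In the third pair, in electronic energy in the gas phase, the change from B3LYP-D3(BJ)/def2-SVP to ωB97X-D/6-311+G(d,p)//B3LYP-D3(BJ)/def2-SVP lowers the barrier, counted from the reactant at its lowest located minimum, by 5.4 kcal/mol. And for the fourth pair, in electronic energy in the gas phase, the change from B3LYP-D3(BJ)/def2-SVP to ωB97M-V/def2-TZVP//B3LYP-D3(BJ)/def2-SVP lowers the barrier, counted from the reactant at its lowest located minimum, by 9.2 kcal/mol.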